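The bonds to be made and broken stand in the drawing: `C[S@+:1]([CH2-:2])[CH2:6][CH2:4]c1ccccc1F>>C[S:1][CH3:2].Fc1ccccc1[CH:4]=[CH2:6]`. H4-C2 forms, H4-C4 breaks and C6-S1 breaks. C2 carries the negative charge and S1 the positive one, and S1 also holds a methyl group and C6. C4 carries the fluorophenyl ring. With the former H4 on C2 and C6 gone from S1, the sulfur holds two methyl groups, and C4-C6 rises to a double bond beside the ring. As drawn, from left to right, this step is an alpha',beta elimination of a free sulfonium ylide over five centres, the ylide carbon taking the beta hydrogen, giving an alkene and a sulfide.

A chemist planning around this step wants one figure for it, so here are the questions to put to that figure. How high does the saddle point stand above the starting ylide? Does the figure shift when the kind of energy changes? How does it respond to a change of method, and then to a solvent?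

A figure needs its terms stated: what follows is electronic energy at ωB97M-V/def2-TZVP on geometries from B3LYP-D3(BJ)/def2-SVP in the gas phase wherever nothing else is named, with each barrier counted from the reactant at its lowest located minimum. For this saddle point the calculation finds a barrier in electronic energy above the reactant at its lowest located minimum at ωB97M-V/def2-TZVP//B3LYP-D3(BJ)/def2-SVP in the gas phase that comes to 16.1 kcal/mol.

Now for the kinds of energy, one at a time. With zero-point energy counted, the step has a barrier in electronic energy with zero-point energy above the reactant at its lowest located minimum at ωB97M-V/def2-TZVP//B3LYP-D3(BJ)/def2-SVP in the gas phase that comes to 13.9 kcal/mol. Enthalpy brings a barrier in enthalpy above the reactant at its lowest located minimum at ωB97M-V/def2-TZVP//B3LYP-D3(BJ)/def2-SVP in the gas phase that comes to 13.5 kcal/mol. The free energy comes next, with a barrier in free energy (harmonic, 1 atm) above the reactant at its lowest located minimum at ωB97M-V/def2-TZVP//B3LYP-D3(BJ)/def2-SVP in the gas phase that comes to 14.3 kcal/mol.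

The soft vibrations can also be handled another way: in the treatment after Grimme, each vibration's entropy lies between that of a harmonic oscillator and that of a free rotor, the softer the vibration the closer to the rotor, while zero-point energy and enthalpy stay harmonic. That treatment yields a barrier in free energy (low modes after Grimme, 1 atm) above the reactant at its lowest located minimum at ωB97M-V/def2-TZVP//B3LYP-D3(BJ)/def2-SVP in the gas phase that comes to 14.2 kcal/mol.

The standard state is the next switch. The harmonic treatment then has a barrier in free energy (harmonic, 1 M) above the reactant at its lowest located minimum at ωB97M-V/def2-TZVP//B3LYP-D3(BJ)/def2-SVP in the gas phase that comes to 14.3 kcal/mol. The treatment after Grimme has a barrier in free energy (low modes after Grimme, 1 M) above the reactant at its lowest located minimum at ωB97M-V/def2-TZVP//B3LYP-D3(BJ)/def2-SVP in the gas phase that comes to 14.2 kcal/mol.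

Next, keep the structures as they are and swap the method. On the geometries optimised at B3LYP-D3(BJ)/def2-SVP, the saddle point's and those of the minima on both sides, the barrier in electronic energy above the reactant at its lowest located minimum in the gas phase comes to 8.9 kcal/mol at B3LYP-D3(BJ)/def2-SVP, 9.7 kcal/mol at B3LYP/6-31G(d), 12.0 kcal/mol at B3LYP-D3(BJ)/def2-TZVP, 15.1 kcal/mol at M06-2X/def2-TZVP and 16.1 kcal/mol at ωB97M-V/def2-TZVP. Each method can also be held against the one that built the geometries. For the first comparison, set against B3LYP-D3(BJ)/def2-SVP, B3LYP/6-31G(d)//B3LYP-D3(BJ)/def2-SVP moves the barrier, counted from the reactant at its lowest located minimum, by 0.8 kcal/mol, which counts as about the same, both in electronic energy in the gas phase. For the second, set against B3LYP-D3(BJ)/def2-SVP, B3LYP-D3(BJ)/def2-TZVP//B3LYP-D3(BJ)/def2-SVP raises the barrier, counted from the reactant at its lowest located minimum, by 3.1 kcal/mol, both in electronic energy in the gas phase. For the third, set against B3LYP-D3(BJ)/def2-SVP, M06-2X/def2-TZVP//B3LYP-D3(BJ)/def2-SVP raises the barrier, counted from the reactant at its lowest located minimum, by 6.2 kcal/mol, both in electronic energy in the gas phase.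

Solvent is the last thing to change, and each of the two solvents comes with two models. Going from the gas phase to a conductor-like polarizable continuum model of acetonitrile at B3LYP-D3(BJ)/def2-SVP, in electronic energy, raises the barrier, counted from the reactant at its lowest located minimum, by 1.5 kcal/mol. With the second model of that solvent, going from the gas phase to the SMD (solvation model based on density) continuum model of acetonitrile at B3LYP-D3(BJ)/def2-SVP, in electronic energy, raises the barrier, counted from the reactant at its lowest located minimum, by 1.8 kcal/mol. The other solvent gets the same pair of treatments. In the first, going from the gas phase to a conductor-like polarizable continuum model of toluene at B3LYP-D3(BJ)/def2-SVP, in electronic energy, moves the barrier, counted from the reactant at its lowest located minimum, by 0.7 kcal/mol, which counts as about the same. In the second, going from the gas phase to the SMD (solvation model based on density) continuum model of toluene at B3LYP-D3(BJ)/def2-SVP, in electronic energy, moves the barrier, counted from the reactant at its lowest located minimum, by 0.4 kcal/mol, which counts as about the same.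

The path ends at `CSC` and `C=Cc1ccccc1F`. The step has a -34.3 kcal/mol reaction energy in electronic energy between the minima at the two ends of the path at ωB97M-V/def2-TZVP//B3LYP-D3(BJ)/def2-SVP in the gas phase. The geometry's own method shows a -40.5 kcal/mol reaction energy in electronic energy between the minima at the two ends of the path at B3LYP-D3(BJ)/def2-SVP in the gas phase.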